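The ring of `C[C@@H:4]1[O:6][C:7](=O)[CH2:8][CH:1]=[C:9]1c1cc(F)cc(F)c1` holds a methyl group on C4, which is bonded to the ring oxygen O6, and the difluorophenyl group on C9, the neighbour of C4. The carbonyl carbon C7 stands between O6 and the methylene C8, and C1 is joined to C9 by the ring double bond. The whole step reads `C[C@@H:4]1[O:6][C:7](=O)[CH2:8][CH:1]=[C:9]1c1cc(F)cc(F)c1>>C/[CH:4]=[C:9](\c1cc(F)cc(F)c1)[CH:1]=[CH2:8].O=[C:7]=[O:6]`. As drawn, from left to right, this step is a retro-hetero-Diels-Alder loss of carbon dioxide from a 3,6-dihydro-2-pyranone to a diene. Two bonds break, C4-O6 and C8-C7. C8-C1 rises to a double bond, C9-C4 rises to a double bond, O6-C7 rises to a double bond, and C1-C9 drops to a single bond. The methyl group stays on C4 of the diene and the difluorophenyl group stays on C9.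

From the structures one would expect the cost to come from stretching two sigma bonds before the new pi system develops. The forecaster reasoned that carbon dioxide should ease this because its carbonyl was already present. The forecaster reasoned that its second carbon-oxygen pi bond would form readily as C4-O6 lengthened. The forecaster judged that the fluorines would blunt the polar assistance at C4. For the overall energy, the forecaster reasoned that carbon dioxide and a conjugated diene would pay back the two broken single bonds. Electronic energy alone should come out clearly downhill.

The next question is how high the saddle point stands, and the answer depends on what is counted. Here the level is ωB97M-V/def2-TZVP//B3LYP-D3(BJ)/def2-SVP in the gas phase and the energies are given in electronic energy, unless something else is named; a barrier is counted from the reactant at its lowest located minimum. The calculation gives a 43.4 kcal/mol barrier in electronic energy above the reactant at its lowest located minimum at ωB97M-V/def2-TZVP//B3LYP-D3(BJ)/def2-SVP in the gas phase. The blind forecast of 38.0 kcal/mol for the barrier in electronic energy above the reactant at its lowest located minimum at ωB97M-V/def2-TZVP//B3LYP-D3(BJ)/def2-SVP in the gas phase was 5.4 kcal/mol too low. Zero-point energy enters first, with a 40.7 kcal/mol barrier in electronic energy with zero-point energy above the reactant at its lowest located minimum at ωB97M-V/def2-TZVP//B3LYP-D3(BJ)/def2-SVP in the gas phase. The thermal correction then brings a 41.0 kcal/mol barrier in enthalpy above the reactant at its lowest located minimum at ωB97M-V/def2-TZVP//B3LYP-D3(BJ)/def2-SVP in the gas phase. Free energy comes next, at a 40.3 kcal/mol barrier in free energy (harmonic, 1 atm) above the reactant at its lowest located minimum at ωB97M-V/def2-TZVP//B3LYP-D3(BJ)/def2-SVP in the gas phase. The treatment of low modes after Grimme places each vibration's entropy between that of a harmonic oscillator and that of a free rotor, the softer the vibration the closer to the rotor, and it leaves zero-point energy and enthalpy harmonic. That treatment yields a 40.4 kcal/mol barrier in free energy (low modes after Grimme, 1 atm) above the reactant at its lowest located minimum at ωB97M-V/def2-TZVP//B3LYP-D3(BJ)/def2-SVP in the gas phase. Changing the standard state gives a 40.3 kcal/mol barrier in free energy (harmonic, 1 M) above the reactant at its lowest located minimum at ωB97M-V/def2-TZVP//B3LYP-D3(BJ)/def2-SVP in the gas phase. The corresponding figure with the softened modes is a 40.4 kcal/mol barrier in free energy (low modes after Grimme, 1 M) above the reactant at its lowest located minimum at ωB97M-V/def2-TZVP//B3LYP-D3(BJ)/def2-SVP in the gas phase.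

A second starting point gives a 41.1 kcal/mol barrier in electronic energy above the minimum at the reactant end of the path at ωB97M-V/def2-TZVP//B3LYP-D3(BJ)/def2-SVP in the gas phase.

What remains is where the step leads. The path ends with a 0.2 kcal/mol reaction energy in electronic energy between the minima at the two ends of the path at ωB97M-V/def2-TZVP//B3LYP-D3(BJ)/def2-SVP in the gas phase. Its two ends also show a -1.0 kcal/mol reaction energy in electronic energy between the minima at the two ends of the path at B3LYP-D3(BJ)/def2-SVP in the gas phase. The step has a 3.4 kcal/mol reaction energy in electronic energy between the separate, relaxed molecules of the two sides at ωB97M-V/def2-TZVP//B3LYP-D3(BJ)/def2-SVP in the gas phase. The blind forecast of -15.0 kcal/mol for the reaction energy in electronic energy between the separate, relaxed molecules of the two sides at ωB97M-V/def2-TZVP//B3LYP-D3(BJ)/def2-SVP in the gas phase was 18.4 kcal/mol too low.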